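Start with what sits on the reacting atoms. The azide `C=CC[N:6]=[N+:9]=[N-:1]` has its allyl chain on N6, N9 in the middle, and N1 at the open end with nothing on it. The alkyne `COC(=O)OC[C:4]#[CH:2]` has a plain hydrogen on C2, while C4 carries a methylene that ties it to a methyl carbonate. Each partner thus has a substituted end and an open end. The allyl double bond and the carbonate carbonyl take no part in either drawing. Two ends of the azide meet two carbons of the alkyne, and there are exactly two ways to pair them.

Pairing substituted end with substituted end gives the path called substituted carbon at substituted nitrogen: `C=CC[N:6]=[N+:9]=[N-:1].COC(=O)OC[C:4]#[CH:2]>>C=CC[n:6]1[n:9][n:1][cH:2][c:4]1COC(=O)OC`. Here N6-C4 forms and N1-C2 forms. The product `C=CC[n:6]1[n:9][n:1][cH:2][c:4]1COC(=O)OC` has the allyl chain and the carbonate arm on neighbouring ring atoms, N6 and C4. Crossing the pairs gives the path called substituted carbon at terminal nitrogen: `C=CC[N:6]=[N+:9]=[N-:1].COC(=O)OC[C:4]#[CH:2]>>C=CC[n:6]1[n:9][n:1][c:4](COC(=O)OC)[cH:2]1`. Here N6-C2 forms and N1-C4 forms. The product `C=CC[n:6]1[cH:2][c:4](COC(=O)OC)[n:1][n:9]1` has C2, with its hydrogen, standing between N6 and C4. Each product ring has five members, three nitrogens and two carbons. N9 stays between the other two nitrogens and takes no new partner. Nothing leaves in either drawing. The two products are isomers, with the same atoms in a different order around the ring.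

What would a chemist working only from these drawings say? The forecaster mistook N1 for the nucleophilic end, which in an azide is the substituted nitrogen, here N6. It thought that the carbonate oxygen would make C4 slightly electrophilic. It reasoned that a bond between N6 and C4 would join the two most encumbered atoms. The forecaster argued that placing C4 next to N1 would avoid that trouble and would pair the supposedly nucleophilic nitrogen with that carbon. The forecaster expected that the substituted carbon at terminal nitrogen path would have the lower barrier.

The setting, unless another is named: electronic energy, ωB97M-V/def2-TZVP//B3LYP-D3(BJ)/def2-SVP, the gas phase; a barrier is measured from the separated molecules. The blind forecast that the substituted carbon at terminal nitrogen path would have the lower barrier does not hold: the barrier in electronic energy above the separated molecules at ωB97M-V/def2-TZVP//B3LYP-D3(BJ)/def2-SVP in the gas phase on the substituted carbon at terminal nitrogen path, 17.0 kcal/mol, and that on the substituted carbon at substituted nitrogen path, 16.2 kcal/mol, are about the same.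

For the structures at the top of each barrier, bond orders are Wiberg bond orders in the IAO basis, at B3LYP-D3(BJ)/def2-SVP. Each transition state has two new bonds to follow. How far has each one come at that point? Take the pairing of C4 with N6 and C2 with N1: N6-C4 has made 20% of its change in bond order at the transition state of the substituted carbon at substituted nitrogen path, and N1-C2 has made 24% of its change in bond order. Does one new bond run on while the other waits? N1-C2 and N6-C4 are about equally far along at the transition state of the substituted carbon at substituted nitrogen path. Now the crossed pairing, with C2 on N6 and C4 on N1: N6-C2 has made 23% of its change in bond order at the transition state of the substituted carbon at terminal nitrogen path, and N1-C4 has made 20% of its change in bond order. The same question applies here, and N6-C2 and N1-C4 are about equally far along at the transition state of the substituted carbon at terminal nitrogen path. Placing both structures on the reaction path, the transition state is early in both paths. Set side by side, the two paths are about the same in the mean share of their change in bond order that the two forming bonds have made and the synchronicity, all at the transition state.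

Back to the two barriers: The barrier in electronic energy above the separated molecules at ωB97M-V/def2-TZVP//B3LYP-D3(BJ)/def2-SVP in the gas phase of the substituted carbon at substituted nitrogen path and that of the substituted carbon at terminal nitrogen path lie 0.8 kcal/mol apart, which counts as about the same. The substituted carbon at substituted nitrogen path and the substituted carbon at terminal nitrogen path lie too close to name a winner.

The two isomeric products come next. The reaction energy in electronic energy between the separate, relaxed molecules of the two sides at ωB97M-V/def2-TZVP//B3LYP-D3(BJ)/def2-SVP in the gas phase on the substituted carbon at terminal nitrogen path, -79.1 kcal/mol, and that on the substituted carbon at substituted nitrogen path, -79.2 kcal/mol, are about the same.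

One further pair of barriers belongs to the same two transition states: the barrier in electronic energy above the separated molecules at B3LYP-D3(BJ)/def2-SVP in the gas phase on the substituted carbon at substituted nitrogen path, 8.3 kcal/mol, is lower than that on the substituted carbon at terminal nitrogen path, 11.1 kcal/mol.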